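Question: how high is the barrier of the step `C[C:1](C)=[C:9](N)[NH:5][CH:4](C)C>>C[CH:1](C)/[C:9](N)=[NH+:5]\[C-:4](C)C` at each level of theory available, and how far does each other level stand from the level of the geometry?

In the reactant, C1 carries two methyl groups and is doubly bonded to C9. C9 also carries an amino group and N5. N5 keeps its own hydrogen and links C9 to C4, and C4 carries two methyl groups and H4. In the product, the former H4 stands on C1, while C4 bears a formal negative charge and N5 a formal positive charge, with N5 now doubly bonded to C9. The reactant has no formal charges, and the product is drawn with two opposite ones. So the drawn changes are these: C1-H4 forms, C4-H4 breaks, and C9-C1 drops to a single bond. The hydrogen moves between two carbons that are linked through N5 and C9.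

The saddle point and the minima on both sides were optimised at B3LYP-D3(BJ)/def2-SVP, and every other level is a single point on those geometries. Three questions are open. How high is this saddle point at each level? What separates the two ends of the path? How far do the single points stand from the geometry's own level?

What follows is electronic energy at B3LYP-D3(BJ)/def2-SVP in the gas phase wherever nothing else is named, with each barrier counted from the minimum at the reactant end of the path. The step has a barrier of 51.9 kcal/mol in electronic energy above the minimum at the reactant end of the path at B3LYP-D3(BJ)/def2-SVP in the gas phase. The first single point gives a barrier of 58.7 kcal/mol in electronic energy above the minimum at the reactant end of the path at M06-2X/def2-TZVP//B3LYP-D3(BJ)/def2-SVP in the gas phase. The second single point gives a barrier of 57.2 kcal/mol in electronic energy above the minimum at the reactant end of the path at ωB97M-V/def2-TZVP//B3LYP-D3(BJ)/def2-SVP in the gas phase.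

Now the two ends of the path. The geometry's own level yields a reaction energy in electronic energy between the minima at the two ends of the path at B3LYP-D3(BJ)/def2-SVP in the gas phase that comes to 36.2 kcal/mol. The first single point yields a reaction energy in electronic energy between the minima at the two ends of the path at M06-2X/def2-TZVP//B3LYP-D3(BJ)/def2-SVP in the gas phase that comes to 41.2 kcal/mol. The second single point yields a reaction energy in electronic energy between the minima at the two ends of the path at ωB97M-V/def2-TZVP//B3LYP-D3(BJ)/def2-SVP in the gas phase that comes to 42.8 kcal/mol.

What remains is the shift of the barrier against the geometry's own level, with the single points in the same order. In electronic energy in the gas phase, the change from B3LYP-D3(BJ)/def2-SVP to M06-2X/def2-TZVP//B3LYP-D3(BJ)/def2-SVP raises the barrier, counted from the minimum at the reactant end of the path, by 6.8 kcal/mol. For the second single point, in electronic energy in the gas phase, the change from B3LYP-D3(BJ)/def2-SVP to ωB97M-V/def2-TZVP//B3LYP-D3(BJ)/def2-SVP raises the barrier, counted from the minimum at the reactant end of the path, by 5.3 kcal/mol.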